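Groups at the reacting atoms, read straight off the drawing: `[CH:4]#[N+:2][S-:7].CN(c1ccccc1)[C:8]#[N:5]>>CN(c1ccccc1)[c:8]1[s:7][n:2][cH:4][n:5]1`. C4 carries one hydrogen and is otherwise bound only to N2. C8 carries an amino nitrogen, and that nitrogen bears a methyl group and a phenyl group. S7 and N5 are chain ends with no substituent at all. As drawn, from left to right, this step is a 1,3-dipolar cycloaddition of a nitrile sulfide to a nitrile. Left side, two separate molecules. `[CH:4]#[N+:2][S-:7]` is the nitrile sulfide, a three-atom chain of C4, N2 and S7, with a triple bond between C4 and N2, a formal positive charge on N2 and a formal negative charge on S7. `CN([C:8]#[N:5])c1ccccc1` is the nitrile partner, with a triple bond between C8 and N5. Right side, one neutral molecule: `CN(c1ccccc1)[c:8]1[n:5][cH:4][n:2][s:7]1`, a five-membered ring running S7, N2, C4, N5, C8 and closing back on S7, with the amino nitrogen as its one substituent apart from the hydrogen on C4. Two bonds form: C4-N5 joins the hydrogen-bearing carbon to the nitrile nitrogen, and S7-C8 joins the sulfur to the nitrile carbon. Nothing is gone outright: C4-N2 and N5-C8 lose their drawn triple bonds and are ring bonds in the product. The comparison is of electronic energies in the gas phase; the geometries come from B3LYP-D3(BJ)/def2-SVP and stay the same at both levels; by reaction energy is meant the difference between the separate, relaxed molecules of the two sides. The reaction energy of this step is -54.6 kcal/mol at B3LYP/def2-SVP, -61.4 kcal/mol at B3LYP-D3(BJ)/def2-SVP: a shift of -6.8 kcal/mol. Within the class, over 61 counted steps, the median shift is -7.0 kcal/mol and eight of ten fall between -7.8 kcal/mol and -5.9 kcal/mol; among those counted, this step lies inside that span. For a further step of this class, the class's rule gives its reaction energy at B3LYP-D3(BJ)/def2-SVP as the one at B3LYP/def2-SVP less 7.0 kcal/mol, give or take 1.1 kcal/mol (how far the span above reaches from its median); the margin tells how well the one level can stand in for the other in this class, not how accurate either is. Worked on this step, -54.6 kcal/mol less 7.0 kcal/mol makes -61.6 kcal/mol; the value computed at B3LYP-D3(BJ)/def2-SVP is -61.4 kcal/mol; the difference, 0.2 kcal/mol, is inside the margin.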